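The bonds to make in `C=C[N:3]=[N+:2]=[N-:5].NC(=O)[CH:1]=[CH2:7]>>C=C[N:3]1[N:2]=[N:5][CH2:7][C@@H:1]1C(N)=O` are N3-C1 and N5-C7, and no atom is lost on the way across. As drawn, from left to right, this step is a 1,3-dipolar cycloaddition of an azide to an alkene.

On the left stands the azide `C=C[N:3]=[N+:2]=[N-:5]`, a chain of three nitrogens: N3 carries a vinyl group, N2 in the middle has the formal plus charge, and N5 at the end has the formal minus charge. The other molecule on that side is acrylamide, `[CH2:7]=[CH:1]C(N)=O`. Its alkene carbon C1 carries the amide group and one hydrogen, and C7 is the methylene end of the alkene. On the right stands one neutral molecule, the triazoline `C=C[N:3]1[N:2]=[N:5][CH2:7][C@@H:1]1C(N)=O`, with a five-membered ring of N3, N2, N5, C7 and C1 and no formal charges. Two double bonds of the starting materials are gone as such. C1-C7 drops to a single bond. N3-N2 drops to a single bond. N2-N5 is drawn as a double bond in the ring. C1 is now a stereocentre, drawn as one configuration, holding N3, C7, the amide carbon and its hydrogen.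

All energies are electronic energies in the gas phase; each reaction energy is taken between the separate, relaxed molecules of the two sides; both levels are run on one set of geometries, from B3LYP-D3(BJ)/def2-SVP. This step's reaction energy is -30.5 kcal/mol at B3LYP-D3(BJ)/def2-SVP and -24.5 kcal/mol at B3LYP-D3(BJ)/def2-TZVP, a shift of +6.0 kcal/mol. For this class (636 counted steps), shifts run from +6.1 kcal/mol to +8.1 kcal/mol in eight cases of ten, with a median of +6.8 kcal/mol; among those counted, this step lies under that span. Given a further step of the class, add 6.8 kcal/mol to the value at B3LYP-D3(BJ)/def2-SVP, and the result estimates that step's reaction energy at B3LYP-D3(BJ)/def2-TZVP, with a margin of 1.3 kcal/mol, that span's farthest reach from its median; the margin tells how well the one level can stand in for the other in this class, not how accurate either is. Applied to this step, the rule turns -30.5 kcal/mol into -23.7 kcal/mol (plus 6.8 kcal/mol), where B3LYP-D3(BJ)/def2-TZVP gives -24.5 kcal/mol; the two values lie 0.8 kcal/mol apart, inside the margin; a step beyond the span's end nearer the median can still lie inside the margin, which is the span's longer side.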